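`CO[C:3]1=[C:7](C(F)(F)F)[O:1][C:8](=[O:2])[C:6]1=[O:9]`

I start with the ring. It has five atoms: O1, C8, C6, C3 and C7. C3 carries a methoxy group. C7 carries a trifluoromethyl group. C6 and C8 are neighbouring carbonyl carbons.

I write the step down: `CO[C:3]1=[C:7](C(F)(F)F)[O:1][C:8](=[O:2])[C:6]1=[O:9]>>CO[C:3]([C:7](C(F)(F)F)=[O:1])=[C:6]=[O:9].[C-:8]#[O+:2]`.

As drawn, from left to right, this step is a loss of carbon monoxide from a furan-2,3-dione to an alpha-oxoketene.

I read off the changes. O1-C8 breaks. C8-C6 breaks. O1-C7 rises to a double bond. C6-C3 rises to a double bond. C3-C7 drops to a single bond. C8-O2 rises to a triple bond.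

Now the expectations from the structures. The forecaster reasoned that the methoxy group would push electron density toward the new ketene. It reasoned that this should stabilise the ketene and the transition state leading to it, but it was mistaken about the ketene, which a lone-pair donor on C3 destabilises. The forecaster thought the trifluoromethyl group would make O1 a poorer partner for C8. It concluded that the donor would win and that the barrier would be lowered by it. Two sigma bonds would be lost, and only two pi bonds would be gained. The forecaster expected partial repayment from the triple bond of carbon monoxide. It also expected repayment from the repulsion lost between the adjacent carbonyls. The electronic reaction energy should stay uphill.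

How high is the climb? Barriers are counted from the reactant at its lowest located minimum; unless something else is named they are given in electronic energy, in the gas phase, at ωB97M-V/def2-TZVP//B3LYP-D3(BJ)/def2-SVP.

The calculation finds a barrier of 28.8 kcal/mol in electronic energy above the reactant at its lowest located minimum at ωB97M-V/def2-TZVP//B3LYP-D3(BJ)/def2-SVP in the gas phase.

On the height, the blind forecast of 33.0 kcal/mol for the barrier in electronic energy above the reactant at its lowest located minimum at ωB97M-V/def2-TZVP//B3LYP-D3(BJ)/def2-SVP in the gas phase came out 4.2 kcal/mol too high.

I move on from bare electronic energy. Zero-point energy is the vibrational energy a molecule keeps even at absolute zero. With it included, I have a barrier of 26.0 kcal/mol in electronic energy with zero-point energy above the reactant at its lowest located minimum at ωB97M-V/def2-TZVP//B3LYP-D3(BJ)/def2-SVP in the gas phase. Enthalpy comes next, with a barrier of 26.6 kcal/mol in enthalpy above the reactant at its lowest located minimum at ωB97M-V/def2-TZVP//B3LYP-D3(BJ)/def2-SVP in the gas phase. Free energy gives a barrier of 26.1 kcal/mol in free energy (harmonic, 1 atm) above the reactant at its lowest located minimum at ωB97M-V/def2-TZVP//B3LYP-D3(BJ)/def2-SVP in the gas phase. Treating the low modes after Grimme gives a barrier of 25.6 kcal/mol in free energy (low modes after Grimme, 1 atm) above the reactant at its lowest located minimum at ωB97M-V/def2-TZVP//B3LYP-D3(BJ)/def2-SVP in the gas phase. I change the standard state and get a barrier of 26.1 kcal/mol in free energy (harmonic, 1 M) above the reactant at its lowest located minimum at ωB97M-V/def2-TZVP//B3LYP-D3(BJ)/def2-SVP in the gas phase. The same change with the Grimme treatment gives a barrier of 25.6 kcal/mol in free energy (low modes after Grimme, 1 M) above the reactant at its lowest located minimum at ωB97M-V/def2-TZVP//B3LYP-D3(BJ)/def2-SVP in the gas phase.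

Now I keep the geometries and change the method. With the saddle point and the minima on both sides kept as optimised at B3LYP-D3(BJ)/def2-SVP, the barrier in electronic energy above the reactant at its lowest located minimum in the gas phase comes to 29.5 kcal/mol at B3LYP-D3(BJ)/def2-SVP, 28.4 kcal/mol at B3LYP/6-31G(d), 27.7 kcal/mol at B3LYP-D3(BJ)/6-31G(d), 31.0 kcal/mol at M06-2X/6-31G(d) and 28.8 kcal/mol at ωB97M-V/def2-TZVP.

I take the shifts one at a time. Going from B3LYP-D3(BJ)/def2-SVP to B3LYP/6-31G(d)//B3LYP-D3(BJ)/def2-SVP, in electronic energy in the gas phase, lowers the barrier, counted from the reactant at its lowest located minimum, by 1.1 kcal/mol. Then going from B3LYP-D3(BJ)/def2-SVP to B3LYP-D3(BJ)/6-31G(d)//B3LYP-D3(BJ)/def2-SVP, in electronic energy in the gas phase, lowers the barrier, counted from the reactant at its lowest located minimum, by 1.8 kcal/mol. Next, going from B3LYP-D3(BJ)/def2-SVP to M06-2X/6-31G(d)//B3LYP-D3(BJ)/def2-SVP, in electronic energy in the gas phase, raises the barrier, counted from the reactant at its lowest located minimum, by 1.5 kcal/mol.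

Solvent comes last. Going from the gas phase to a conductor-like polarizable continuum model of acetonitrile at B3LYP-D3(BJ)/def2-SVP, in electronic energy, raises the barrier, counted from the reactant at its lowest located minimum, by 1.6 kcal/mol. Then going from the gas phase to the SMD (solvation model based on density) continuum model of acetonitrile at B3LYP-D3(BJ)/def2-SVP, in electronic energy, raises the barrier, counted from the reactant at its lowest located minimum, by 3.0 kcal/mol. Next, going from the gas phase to a conductor-like polarizable continuum model of toluene at B3LYP-D3(BJ)/def2-SVP, in electronic energy, moves the barrier, counted from the reactant at its lowest located minimum, by 0.9 kcal/mol, which counts as about the same. Finally, going from the gas phase to the SMD (solvation model based on density) continuum model of toluene at B3LYP-D3(BJ)/def2-SVP, in electronic energy, raises the barrier, counted from the reactant at its lowest located minimum, by 1.9 kcal/mol.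

I turn to where the step leads. The path has a 15.0 kcal/mol reaction energy in electronic energy between the minima at the two ends of the path at ωB97M-V/def2-TZVP//B3LYP-D3(BJ)/def2-SVP in the gas phase. The geometry's own level has a 21.5 kcal/mol reaction energy in electronic energy between the minima at the two ends of the path at B3LYP-D3(BJ)/def2-SVP in the gas phase. The products have a 17.0 kcal/mol reaction energy in electronic energy between the separate, relaxed molecules of the two sides at ωB97M-V/def2-TZVP//B3LYP-D3(BJ)/def2-SVP in the gas phase.

The blind forecast of 9.0 kcal/mol for the reaction energy in electronic energy between the separate, relaxed molecules of the two sides at ωB97M-V/def2-TZVP//B3LYP-D3(BJ)/def2-SVP in the gas phase came out 8.0 kcal/mol too low.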